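How high is the barrier for this rhodium step? Begin with the drawing.

`[Rh+2:6]<-1<-2<-3<-4(<-[n:4]5c(-c6[cH:7]ccs6)nc(c(O)c5C([NH:1]Cc5cncs5)=O)O)([O:5]C(C(C)(C)C)=[O:3])<-[cH]5[cH]4[cH]3[cH-]1[cH]52>>[Rh+2:6]<-1<-2<-3<-4<-5([c:7]6ccsc6-c6[n:4]5c(C([NH:1]Cc5cncs5)=O)c(c(O)n6)O)(<-[cH]5[cH-]1[cH]2[cH]4[cH]53)<-[O:5]=C([OH:3])C(C)(C)C`

The step is a metalation of an aromatic carbon by rhodium, with the proton passed to a bound carboxylate. By the drawing, Rh6-C7 and H7-O3 form, and C7-H7 breaks. The origin of geometries and energies is OrbMol v2 (a neural network potential). At the start Rh6 bears cyclopentadienyl and pivalate. The pivalate holds the metal through O5, with O3 free, and the pyrimidine nitrogen N4 also sits on Rh6, beside the thiophene that carries C7. At the start C7 is within reach of Rh6, a contact that is not drawn. The whole is a singly charged cation, taken without a counterion. This is a single step of the cycle, from a complex taken as already formed. Opening the carboxylate chelate comes before this step and is not in the barrier.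

A forecaster went first; it saw a note on the starting form, the drawing and the kind of step, and no number. It judged the cationic half-sandwich rhodium centre electrophilic, held by N4 against the thiophene C7-H7 bond, and took O3 on the pivalate as a somewhat stronger base for its bulky alkyl group. It reasoned that the contact between C7 and Rh6 had already paid for much of the approach, which pointed to a moderate barrier. Two features then pushed its estimate up: a metallacycle fused to the thiophene splayed the exocyclic angles and strained the ring closure, and the amide beside N4 crowded the metal, with H1 perhaps hydrogen-bonded to the pivalate, stabilising the start and distorting the base away from H7. For the energy of the step it weighed a strong rhodium-aryl bond against a weaker neutral acid donor held through its carbonyl oxygen and the added ring strain, and it settled on a slightly uphill result. It pictured a fairly central saddle point, with the proton shared between C7 and O3.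

Now the calculation. Rh6-C7 goes from 2.44 Å through 2.17 Å at the saddle to 2.01 Å. The forecast of 2.19 Å for Rh6-C7 at the saddle point ended up 0.02 Å too long. Before the step C7-H7 is 1.08 Å, at the transition state 1.27 Å, and on C7-H7 in the transition structure the forecaster offered 1.36 Å, which is 0.09 Å too long. H7-O3 runs from 1.37 Å at the transition state to 0.98 Å after the step. The angle C7-H7-O3 measures 172° in the transition structure. Rh6-O5 goes from 2.04 Å through 2.08 Å in the transition structure to 2.15 Å. At the transition state the angle O5-Rh6-C7 comes to 96°, and the angle N4-Rh6-C7 goes from 80° at the saddle point to 79° after the step. The amide beside N4 carries H1 on its nitrogen. H1···O5 is 1.8 Å before the step, 1.8 Å in the transition state and 2.0 Å after the step. After the step the acid sits on Rh6 through O5, and the metal, C7 and N4 belong to a new ring.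

OrbMol v2 approximates ωB97M-V/def2-TZVPD; a small network trained at that level on like steps corrected the electronic energies. Electronic energies contain no zero-point energy, and a hydrogen moves in this step. The scale is gas-phase electronic energy, from the starting minimum. The step climbs over a barrier of 10.6 kcal/mol. A single starting conformer stands behind the barrier. On the barrier the forecaster offered 16.0 kcal/mol, which is 5.4 kcal/mol too high. The end lies 7.6 kcal/mol below the start. The end minimum faces a return barrier of 18.2 kcal/mol. The guess for end minus start, 2.0 kcal/mol, proved 9.6 kcal/mol too high.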